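Both reactions start from the same azide, `Fc1c(F)c(F)c([N:1]=[N+:3]=[N-:2])c(F)c1F`, with the same pentafluorophenyl ring on N1, and both send it onto a terminal alkyne. Both also join the partners in the same way, as `Fc1c(F)c(F)c([N:1]=[N+:3]=[N-:2])c(F)c1F.FC[C:6]#[CH:9]>>FC[c:6]1[n:2][n:3][n:1](-c2c(F)c(F)c(F)c(F)c2F)[cH:9]1` draws it for the first pair. N1, the nitrogen that holds the aryl ring, bonds to C9, the alkyne carbon that carries the hydrogen. N2, the terminal nitrogen, bonds to C6, the inner alkyne carbon. Two bonds form, N1-C9 and N2-C6, and C9 keeps its hydrogen. The product has a new ring of five atoms, three nitrogens and two carbons.

What differs is the chain on C6. In the fluoro member, `[CH:9]#[C:6]CF`, C6 carries a methylene group that bears one fluorine. In the difluoromethyl member, `[CH:9]#[C:6]CC(F)F`, C6 carries a methylene group that bears the difluoromethyl group. The change lies in that chain, beside C6, and no atom that gains a bond is itself altered.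

That leaves three questions. How high is the barrier with each chain? What happens at the transition state to N2-C6, the new bond at the altered end, and to N1-C9 at the other end of the alkyne? Where does each step finish?

Unless the sentence names something else, read every energy as electronic energy at ωB97M-V/def2-TZVP on geometries from B3LYP-D3(BJ)/def2-SVP in the gas phase and every barrier as measured from the separated molecules. As for the barrier, from the fluoro member to the difluoromethyl member the barrier in electronic energy above the separated molecules at ωB97M-V/def2-TZVP//B3LYP-D3(BJ)/def2-SVP in the gas phase goes up by 1.7 kcal/mol, from 16.2 kcal/mol to 17.9 kcal/mol.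

Now the transition state of each member. Bond orders are Wiberg bond orders in the IAO basis, at B3LYP-D3(BJ)/def2-SVP. The bond to ask about is N2-C6, which closes on the carbon that carries the chain, and beside it stands N1-C9, at the end of the alkyne with the hydrogen. N2-C6 and N1-C9 are about equally far along at the transition state of the fluoro member. Now for the second chain: at the transition state of the difluoromethyl member, N2-C6 and N1-C9 are about equally far along. Set side by side, the two members are about the same in the mean share of their change in bond order that the two forming bonds have made, the share of its change in bond order that N1-C9 has made, the share of its change in bond order that N2-C6 has made and the synchronicity, all at the transition state.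

Where on the path does the saddle point stand? In the calculation, the transition state is early in both members.

Each step finishes at the ring product, `FCc1cn(-c2c(F)c(F)c(F)c(F)c2F)nn1` for the fluoro member and `Fc1c(F)c(F)c(-n2cc(CC(F)F)nn2)c(F)c1F` for the difluoromethyl member. For these two products, the reaction energy in electronic energy between the separate, relaxed molecules of the two sides at ωB97M-V/def2-TZVP//B3LYP-D3(BJ)/def2-SVP in the gas phase for the fluoro member, -72.3 kcal/mol, and that for the difluoromethyl member, -72.0 kcal/mol, are about the same.

A final look at the two barriers: the barrier in electronic energy above the separated molecules at B3LYP-D3(BJ)/def2-SVP in the gas phase for the difluoromethyl member, 11.5 kcal/mol, is higher than that for the fluoro member, 10.3 kcal/mol.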